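The forecaster could see the structures, the bonds that change, the level, the medium and what was asked, and it could see no number of the calculation. The step as drawn:

`c1(Cl)c(Cl)ccc(c1)[C@@H](O[c:2]1ccc[c:7]([cH:3]1)F)CC1CNC1.[CH3:6]>>C1=CC=[C:7](F)[C@H:3]([C:2]1O[C@@H](CC1CNC1)c1ccc(c(c1)Cl)Cl)[CH3:6]`

The drawing shows an attack of a small carbon radical at a carbon of a six-membered aromatic ring.

Reading the drawing for myself: the ring carries fluorine on C7 and the ether oxygen on C2, and C3 lies between those two carbons. The radical carbon is C6, and C3-C6 is the one bond drawn as forming. In the product as drawn, C3 carries C6 and a hydrogen, and the unpaired electron is drawn on C2.

The forecaster reasoned that the new sigma bond and the delocalized radical would make up for the ring stabilization given up. It thought attack at C3 would put unpaired spin on C2, on C7 and on the carbon para to C3. It expected the oxygen and fluorine lone pairs to give slight stabilization, with the alkoxy group the more effective. The forecaster argued that the inductive pull of both groups would make C3 somewhat more receptive to a weakly nucleophilic methyl radical. It concluded that the electronic barrier should sit close to that of benzene or slightly lower. The forecaster reasoned that the free energy barrier would stand above the electronic one because joining two species would cost translational and rotational entropy. It expected new low-frequency modes and zero-point changes to offset part of that cost, but it was mistaken about zero-point energy, which rises in such an addition and adds to the barrier. The forecaster pictured an early transition state, so it expected the forming C3-C6 bond to stay long.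

Now the calculation.

Counting starts at the separate molecules, with gas-phase free energy (298 K and 1 atm, low modes after Grimme).

The neural network potential OrbMol v2 supplied the energies and geometries.

For the methyl radical joining the ring at C3, the computation gives a barrier of 18.8 kcal/mol. The blind forecast of 18.5 kcal/mol for the barrier lies 0.3 kcal/mol under the calculated value. The step comes with a reaction energy of -4.0 kcal/mol, between the isolated, relaxed molecules of both sides. The path started from a single initial conformer.

Next question: the two ring bonds on either side of C3. The computed structures give a C2-C3 length of 1.39 Å in the path's first minimum and a C7-C3 distance of 1.38 Å at the start of the path. Then come a C2-C3 distance of 1.42 Å in the transition structure and a C7-C3 distance of 1.41 Å at the transition state. Then come a C2-C3 distance of 1.50 Å at the path's end and a C7-C3 distance of 1.49 Å at the product end of the path.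

Now the new bond itself, C3-C6. The optimised structures have a C3-C6 length of 1.55 Å at the product end of the path. Alongside it stands a C3-C6 distance of 2.18 Å in the transition state. The guess of 2.28 Å for C3-C6 is 0.10 Å longer than the calculated value. The potential imitates ωB97M-V/def2-TZVPD. To agree with DFT on like steps, the energy of the separated reactants was raised by four tenths of a kcal/mol.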